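`CC(C)/[CH:6]=[S+:2]/[O-:7].CCOC(=O)C[C:5]#[CH:9]>>CCOC(=O)C[C:5]1=[CH:9][O:7][S:2][C@H:6]1C(C)C`

`CC(C)/[CH:6]=[S+:2]/[O-:7].COC(=O)CC[C:5]#[CH:9]>>COC(=O)CC[C:5]1=[CH:9][O:7][S:2][C@@H:6]1C(C)C`

The pair shown is made of two reactions of a single class: from left to right as drawn, a 1,3-dipolar cycloaddition of a sulfine (a thiocarbonyl oxide) to an alkyne each time.

One group is swapped between the two drawings: the ethoxycarbonyl member has an ethoxycarbonyl group where the (methoxycarbonyl)methyl member has a (methoxycarbonyl)methyl group. On the left of each arrow stand two molecules. One is the same sulfine in both members, with S2 double-bonded to C6, a formal plus charge on S2 and a formal minus charge on O7. The other is an alkyne with a hydrogen on C9 and a methylene carbon on C5. On the right of each arrow stands one molecule, a five-membered ring of C5, C9, O7, S2 and C6 with no formal charges. Two new bonds close that ring: C6-C5 forms and O7-C9 forms. C6-S2 drops to a single bond. C5-C9 is a triple bond on the left and a double bond on the right. No pair of atoms bonded on the left is parted on the right. In each member the changed group is attached to that methylene carbon. That carbon stands between the group and C5: in the alkyne on the left, on the ring on the right.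

The four reaction energies are computed at B3LYP-D3(BJ)/def2-SVP for the gas phase; a difference of 1.0 kcal/mol or less is too close to call; above that, the lower reaction energy is the more negative or less positive one; reactants and products keep the structures optimised at B3LYP-D3(BJ)/def2-SVP, where their harmonic frequencies are computed as well; either member's reaction energy is a difference between the separate, relaxed molecules of the two sides: right-hand side less left-hand side; in the free energies the temperature is 298.15 K and each molecule is an ideal gas at 1 atm; where two molecules become one, the free motion of two is traded for vibration in one, and the entropy so lost puts the reaction energy in free energy above the electronic one.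

In electronic energy the ethoxycarbonyl member shows a reaction energy of -68.1 kcal/mol, the (methoxycarbonyl)methyl member one of -66.8 kcal/mol; the ethoxycarbonyl member's reaction energy is the lower of the two, by 1.3 kcal/mol.

Taken in free energy, the reaction energy is -50.2 kcal/mol in the ethoxycarbonyl member's case and -47.2 kcal/mol in the (methoxycarbonyl)methyl member's, so that the ethoxycarbonyl member lies 3.0 kcal/mol lower.

The difference, the (methoxycarbonyl)methyl member's reaction energy less the ethoxycarbonyl member's, is itself a reaction energy: that of a formal exchange, the (methoxycarbonyl)methyl member's reaction run forwards and the ethoxycarbonyl member's run backwards.

The step from electronic energy to free energy changes the reaction energy of the ethoxycarbonyl member by +17.9 kcal/mol and that of the (methoxycarbonyl)methyl member by +19.6 kcal/mol; the difference between the two changes by 1.7 kcal/mol, from +1.3 kcal/mol to +3.0 kcal/mol.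

Within the class (566 counted pairs from 461 reactions), by size, reaction energies shift by 17.2 kcal/mol in the median and differences change by 0.6 kcal/mol; eight in ten differences change by no more than 1.0 kcal/mol; a lower member is named in electronic energy in 435 pairs; in free energy that member stays lower in 403, gives way in none, and the call is too close in 32; that count includes this pair.

In the case of one more pair from this class, the difference in electronic energy serves as the estimate in free energy, to within 1.0 kcal/mol eight times out of ten; the ranking is kept in 403 of 435 ranked pairs; one reaction energy alone shifts by 17.2 kcal/mol in the median, at least double the 0.6 kcal/mol of a difference; the 1.0 kcal/mol reflects how the differences scatter, not how accurate the harmonic treatment is.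

Carried over unchanged, this pair's difference would be off by 1.7 kcal/mol, outside the 1.0 kcal/mol allowed; the ranking is the same both times: the ethoxycarbonyl member lies lower in electronic energy and in free energy.

How often such an estimate holds was counted on some computed cases of the class; for further cases it may hold less often.

A basis as small as def2-SVP describes oxidised sulfur poorly. On the same geometries the more reliable ωB97M-V/def2-TZVP gives electronic reaction energies of -54.3 kcal/mol for the ethoxycarbonyl member and -52.6 kcal/mol for the (methoxycarbonyl)methyl member.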